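Seeing `c1(OC)c(c(OC)cc(/[CH:9]=[CH:4]/[C:7](N(C(C(C)=C)=O)Cc2ccccc2C)=O)c1)OC.C(C[S-:3])O>>COc1c(c(OC)cc(c1)[C@H:9](/[CH:4]=[C:7](\N(Cc1ccccc1C)C(C(C)=C)=O)[O-])[S:3]CCO)OC`, the forecaster thought that the nitrogen shared between two carbonyl groups would activate the acceptor. Its lone pair should donate less into the C7 carbonyl than in an ordinary amide. The second acyl group should help stabilize the developing negative charge by induction.

What should work against that activation? The forecaster judged that the trimethoxyphenyl ring on C9 would oppose it. Donation from that ring should make C9 less electrophilic, and conjugation of the ring with the alkene should be lost on addition. The meta methoxy groups should withdraw mildly and the para one should donate, so the net effect should be deactivation.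

How high should the barrier be? In the gas phase the thiolate should be strongly nucleophilic. The forecaster reasoned that spreading of the charge into the enolate would help as well, and it concluded with one figure for the barrier.

How long should the forming bond be at the transition state? The forecaster reasoned that sulfur was large and that the step would not be strongly exothermic, so the saddle point should lie moderately early to central. It expected the forming C9-S3 bond there to be considerably longer than in the product.

What does the calculation say?

Read left to right, the step is a conjugate addition of a thiolate to an unsaturated carbonyl compound.

Coordinates and energies are those of OrbMol v2, which is a neural network potential. The potential was built to copy ωB97M-V/def2-TZVPD. A small network trained on like steps at the potential's target DFT level corrected both geometries and energies.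

Barriers count from the two partners' complex, in gas-phase electronic energy.

How high is the barrier? The step needs an 11.3 kcal/mol barrier. The blind guess of 7.0 kcal/mol for the barrier proved 4.3 kcal/mol too low. The barrier is counted from one conformer and arrangement of the partners, and a lower one may exist.

What of the balance between the two sides? Here the calculation gives a 4.6 kcal/mol reaction energy from the first minimum to the last.

What happens to the bonds? Read off the drawn structures, C9-S3 forms, C4-C9 becomes a single bond, C7-C4 becomes double and the double bond from C7 to oxygen becomes single. GFN2-xTB gave the Wiberg bond orders and the charges. The saddle point shows a bond order of 0.36 for C9-S3 at the transition state, beside a bond order of 1.46 for C4-C9 and a bond order of 1.25 for C7-C4.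

What of the charge between the two partners? Here the hydroxyethanethiolate has given up electron density at the transition state, and the substrate has taken up electron density at the saddle point.

The remaining question is the length of the new bond. The optimised structures have C9-S3 of length 1.87 Å at the path's end and C9-S3 measuring 2.45 Å in the transition state. The guess of 2.40 Å for C9-S3 came out 0.05 Å too short. Not drawn is a hydrogen bond at all three points, from a hydroxyl hydrogen to S3. The saddle point lies below the separated partners.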